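`COC/[CH:4]=[CH:8]/[CH:2]=[CH2:5].CCOC(=O)[C:6]#[CH:7]`

A methoxymethyl group sits on C4 and an ethyl ester group on C6, as the drawn reaction shows: `COC/[CH:4]=[CH:8]/[CH:2]=[CH2:5].CCOC(=O)[C:6]#[CH:7]>>CCOC(=O)[C:6]1=[CH:7][C@H:4](COC)[CH:8]=[CH:2][CH2:5]1`. C4 is one end of the chain C4, C8, C2, C5, and the other end, C5, is a methylene carbon with no substituent. C7, bonded to C6 by the triple bond, carries a hydrogen. Two bonds form, C5-C6 and C4-C7, and the product holds a six-membered ring. In that ring C2-C8 rises to a double bond, while C5-C2 and C8-C4 drop to single bonds, and the triple bond C6-C7 ends as a double bond.

The step drawn here, read from left to right, is a Diels-Alder reaction with an alkyne as the dienophile. Turning an acyl group about its bond to the alkyne carbon can give more than one saddle point, and only one of them is given here, so its barrier is not shown to be the lowest; in a check of twelve reactions of ester and ketone alkynes (b3lyp-d3bj with def2-svp, three starts each, one group turned) two or three were found, the next about as high as the lowest on ten.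

The forecaster reasoned that the ester group would lower the unoccupied orbital energy of the alkyne and that the diene would act as the donor. It thought that the methoxymethyl group on C4 would be a weak donor. The forecaster expected a barrier somewhat above that of an acrylate-type alkene. On the energy of the whole step, it reasoned that two pi bonds would be traded for two sigma bonds. It expected an alkyne to release more energy than an alkene because the triple bond would be consumed. It thought that electronic energies lacking a vibrational correction would exaggerate the release.

Here the level is ωB97M-V/def2-TZVP//B3LYP-D3(BJ)/def2-SVP in the gas phase, energies are told in electronic energy and a barrier is measured from the separated molecules, save where something else is named. The climb to the saddle point is a barrier of 18.1 kcal/mol at ωB97M-V/def2-TZVP//B3LYP-D3(BJ)/def2-SVP in the gas phase, in electronic energy, above the separated molecules. The blind forecast of 22.0 kcal/mol for the barrier in electronic energy above the separated molecules at ωB97M-V/def2-TZVP//B3LYP-D3(BJ)/def2-SVP in the gas phase proved 3.9 kcal/mol too high.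

That figure is one of several for the same saddle point. With zero-point energy the step shows a barrier of 19.6 kcal/mol at ωB97M-V/def2-TZVP//B3LYP-D3(BJ)/def2-SVP in the gas phase, in electronic energy with zero-point energy, above the separated molecules. In enthalpy the calculation has a barrier of 18.9 kcal/mol at ωB97M-V/def2-TZVP//B3LYP-D3(BJ)/def2-SVP in the gas phase, in enthalpy, above the separated molecules. The free energy of activation is the free energy of the saddle point minus that of its starting point, the quantity that enters a rate constant. Free energy brings a barrier of 32.7 kcal/mol at ωB97M-V/def2-TZVP//B3LYP-D3(BJ)/def2-SVP in the gas phase, in free energy (harmonic, 1 atm), above the separated molecules. The low-mode treatment yields a barrier of 33.7 kcal/mol at ωB97M-V/def2-TZVP//B3LYP-D3(BJ)/def2-SVP in the gas phase, in free energy (low modes after Grimme, 1 atm), above the separated molecules. A change of standard state yields a barrier of 30.8 kcal/mol at ωB97M-V/def2-TZVP//B3LYP-D3(BJ)/def2-SVP in the gas phase, in free energy (harmonic, 1 M), above the separated molecules. With both of these choices the step stands at a barrier of 31.8 kcal/mol at ωB97M-V/def2-TZVP//B3LYP-D3(BJ)/def2-SVP in the gas phase, in free energy (low modes after Grimme, 1 M), above the separated molecules.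

The count can also begin from the complex that the two partners form. Counted from the complex of the two partners the barrier in electronic energy at B3LYP-D3(BJ)/def2-SVP in the gas phase is 3.9 kcal/mol higher than counted from the separated molecules. Keep basis-set superposition in mind: with a double-zeta basis, partners that sit close use each other's basis functions, so the complex and the saddle point both come out a few kcal/mol too low relative to the separated molecules. This complex is a minimum of its own at the reactant end of the path. From it the calculation gives a barrier of 19.7 kcal/mol at ωB97M-V/def2-TZVP//B3LYP-D3(BJ)/def2-SVP in the gas phase, in electronic energy, above the complex of the two partners. The free-energy count from the same complex comes to a barrier of 23.6 kcal/mol at ωB97M-V/def2-TZVP//B3LYP-D3(BJ)/def2-SVP in the gas phase, in free energy (harmonic, 1 M), above the complex of the two partners.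

The step ends in the ring. The path has a -67.6 kcal/mol reaction energy at ωB97M-V/def2-TZVP//B3LYP-D3(BJ)/def2-SVP in the gas phase, in electronic energy, between the minima at the two ends of the path. It also has a -67.7 kcal/mol reaction energy at B3LYP-D3(BJ)/def2-SVP in the gas phase, in electronic energy, between the minima at the two ends of the path. The step has a -70.4 kcal/mol reaction energy at ωB97M-V/def2-TZVP//B3LYP-D3(BJ)/def2-SVP in the gas phase, in electronic energy, between the separate, relaxed molecules of the two sides. The blind forecast of -42.0 kcal/mol for the reaction energy in electronic energy between the separate, relaxed molecules of the two sides at ωB97M-V/def2-TZVP//B3LYP-D3(BJ)/def2-SVP in the gas phase proved 28.4 kcal/mol too high.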